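The forecaster's first thought on seeing `C[c:3]1[n:5][n:10][cH:11][n:4][n:1]1.CC(C)[C:9]#[CH:2]>>CC(C)[C:9]1=[CH:2][C@H:11]2[N:10]=[N:5][C@:3]1(C)[N:1]=[N:4]2` was that the ring would act as the acceptor and the alkyne as the donor. The step drawn here, read from left to right, is a Diels-Alder reaction of an azine with an alkyne. For the record, partner A is `C[c:3]1[n:5][n:10][cH:11][n:4][n:1]1`, which bears N1, C3, N4, N5, N10 and C11, and partner B is `[CH:2]#[C:9]C(C)C`, which bears C2 and C9.

Reading the drawing for later use: the six-membered ring holds four nitrogens and two carbons. C3 carries the methyl group and C11 carries a hydrogen. On the alkyne, C9 carries the isopropyl group and C2 is the terminal carbon. C3-C9 and C11-C2 are the two bonds that form. The product is drawn with a double bond between C9 and C2, and with N1-N4 and N5-N10 as double bonds.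

Now the forecaster's reasoning, in short. The forecaster reasoned that the four ring nitrogens would pull density away from C3 and C11. The forecaster thought an unactivated alkyne would be a modest partner for this ring, and it guessed a barrier from the complex on that footing. The forecaster expected C11-C2 to be the shorter of the two new bonds at the transition state. That bond should join the terminal alkyne carbon, the more nucleophilic end, to the better electrophile of the two ring carbons. C3-C9 should stay noticeably longer, since it would join two substituted carbons. The forecaster expected a strongly exothermic bicyclic adduct, so the transition state should sit early along the path.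

On to the calculation. The path runs in one stage, and the saddle point has a single imaginary frequency of 478i cm-1. Take the bond at the methyl-bearing carbon: the optimised structure has a C3-C9 distance of 2.37 Å at the transition state. The forecast of 2.45 Å for C3-C9 proved 0.08 Å too long, which counts as a hit. The other new bond shows a C11-C2 distance of 2.06 Å. The forecast of 2.15 Å for C11-C2 proved 0.09 Å too long, which counts as a hit. For scale, there is a C3-C9 distance of 1.51 Å at the product end of the path and a C11-C2 distance of 1.48 Å. C3-C9 makes up 34% of the stretching of the two forming bonds in the imaginary mode, and C11-C2 makes up 66% of the stretching of the two forming bonds in the imaginary mode.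

Terms for what comes next: by bond order is meant the Wiberg bond order in the IAO basis, by charge the IAO charge, at B3LYP-D3(BJ)/def2-SVP. The two forming bonds sit at a bond order of 0.25 for C3-C9 at the transition state and a bond order of 0.38 for C11-C2. The ring's nitrogen-nitrogen links carry a bond order of 1.58 for N1-N4 and a bond order of 1.59 for N5-N10. The alkyne carbons share a bond order of 2.47 for C9-C2. C3-C9 has covered 25% of the way to its product bond order, and C11-C2 has covered 36% of the way to its product bond order. On average the two forming bonds stand at 31% of their change in bond order. The blind forecast that the transition state would be early holds: the transition state is early.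

Energies now, and the convention for them: the setting, unless another is named: electronic energy, ωB97M-V/def2-TZVP//B3LYP-D3(BJ)/def2-SVP, the gas phase, with a barrier measured from the complex of the two partners. The frontier orbitals come in at the HOMO of partner A at -6.5 eV at B3LYP-D3(BJ)/def2-SVP and the LUMO of partner A at -3.0 eV at B3LYP-D3(BJ)/def2-SVP. Beside them stand the HOMO of partner B at -7.3 eV at B3LYP-D3(BJ)/def2-SVP and the LUMO of partner B at 1.0 eV at B3LYP-D3(BJ)/def2-SVP. The gap from the HOMO of partner B to the LUMO of partner A at B3LYP-D3(BJ)/def2-SVP, 4.3 eV, is smaller than the gap from the HOMO of partner A to the LUMO of partner B at B3LYP-D3(BJ)/def2-SVP, 7.5 eV.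

What does reshaping the molecules cost? Partner A needs 18.8 kcal/mol of electronic energy to distort partner A into its transition-state shape at B3LYP-D3(BJ)/def2-SVP in the gas phase. Partner B needs 12.4 kcal/mol of electronic energy to distort partner B into its transition-state shape at B3LYP-D3(BJ)/def2-SVP in the gas phase. Against those stands an electronic interaction energy of -16.9 kcal/mol between the two distorted partners at the transition state at B3LYP-D3(BJ)/def2-SVP in the gas phase.

For the overall step, the calculation has a reaction energy of -32.9 kcal/mol between the minima at the two ends of the path, in electronic energy at ωB97M-V/def2-TZVP//B3LYP-D3(BJ)/def2-SVP in the gas phase. Counting from the separated molecules gives a barrier that comes to 14.4 kcal/mol above the separated molecules, in electronic energy at B3LYP-D3(BJ)/def2-SVP in the gas phase. Counting from the complex, the climb comes out as a barrier that comes to 24.7 kcal/mol above the complex of the two partners, in electronic energy at ωB97M-V/def2-TZVP//B3LYP-D3(BJ)/def2-SVP in the gas phase. The blind forecast of 23.0 kcal/mol for the barrier in electronic energy above the complex of the two partners at ωB97M-V/def2-TZVP//B3LYP-D3(BJ)/def2-SVP in the gas phase proved 1.7 kcal/mol too low, which counts as a hit.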